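I have this step, `COC[C:7](=[O:2])[C@H:3](C)[Si:5](C)(C)C>>COC/[C:7]([O:2][Si:5](C)(C)C)=[CH:3]/C`: where on its path does the saddle point lie, and where does that place it among steps of its kind?

Let us start with what has to be made and broken. Si5-O2 forms and Si5-C3 breaks. C3-C7 rises to a double bond, and C7-O2 drops to a single bond. The step drawn here, read from left to right, is a 1,3-shift of a silyl group from carbon to oxygen.

Now read the two structures slowly, atom by atom. On the left stands a ketone. C7 is the carbonyl carbon: it has its double bond to O2, a single bond to C3, and a single bond to the carbon of a methoxymethyl group. C3 is the carbon right next to the carbonyl group. It bears one hydrogen, one methyl group and the silicon, and the drawing gives it a defined configuration, so C3 is a stereocentre. Si5 is the silicon of a trimethylsilyl group: three methyl groups and C3 are its four neighbours. O2 is bonded to C7 alone.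

On the right stand the same atoms, joined differently. O2 now has two neighbours, C7 and Si5, and the product is a silyl enol ether. Si5 again has four neighbours, with O2 in the place of C3, and its three methyl groups stay where they were. C3 keeps its hydrogen and its methyl group and is joined to C7 by the double bond, so it is a stereocentre no longer. C7 keeps the methoxymethyl group, whose methoxy oxygen stands one carbon away from C7 on both sides of the arrow.

Follow the silicon with your finger. C3 and O2 are both bonded to C7, so the silicon moves from one neighbour of C7 to another. Count the bonds at C7 as a check: two to O2 and one to C3 in the ketone, two to C3 and one to O2 in the silyl enol ether, and the bond to the methoxymethyl group on both sides. No hydrogen moves, and no atom leaves. Reactant and product are isomers: one molecule goes in and one comes out.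

At B3LYP-D3(BJ)/def2-SVP in the gas phase: electronic energies, counted from the minimum at the reactant end of the path; a bond's progress is the share made of its change in Wiberg bond order between the path's two ends. This step's barrier is 37.6 kcal/mol and its reaction energy -9.1 kcal/mol. The saddle point has Si5-O2 at 2.02 Å (bond order 0.36) and Si5-C3 at 2.33 Å (bond order 0.34). The 56 steps of its class, computed alike, have a median of 54% for how far the two forming and breaking bonds have come at the saddle point, and eight of ten lie between 52% and 55%; here it is 52% on the mean: this step lies at the lower edge of that span, within a point of its end. These steps split at their median reaction energy, -7.7 kcal/mol: the more downhill half has its saddle points at a median of 54%, the other half at 54%: within a point of each other: in this class the two halves do not part; this step is of the more downhill half. Its class beside two others computed alike, in the order of their median reaction energies; each gives that median and the median of how far the bonds have come at the saddle points: a 1,3-dipolar cycloaddition of a nitrile sulfide to an alkyne, 357 steps: -75.0 kcal/mol, 18%; this step's class, 56 steps: -7.7 kcal/mol, 54%; a loss of dinitrogen from a 2,5-disubstituted tetrazole to a nitrile imine, 215 steps: +18.9 kcal/mol, 68%. A next step of this step's class has 2 points to allow for around the class's median: eight of ten or more of its steps keep within that.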